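I start with what is drawn. The reactant is `[H]/[N:7]=[C:5](\CCN)[O:8][CH3:1]`. C5 is the hub. It carries three things: the imine nitrogen N7, which bears one hydrogen; the oxygen O8; and a saturated two-carbon chain that ends in an amino group. O8 in turn carries the methyl carbon C1. The product is `NCC[C:5]([NH:7][CH3:1])=[O:8]`. There the methyl carbon sits on N7, and O8 is a carbonyl oxygen.

I list the changes. C1-O8 breaks. C1-N7 forms. In the drawing, C5-O8 rises to a double bond. N7-C5 drops to a single bond. The reacting atoms are C1, O8, C5 and N7, a ring of four atoms at the transition state. The methyl carbon hops from one neighbour of C5 to the other.

What would one expect from this alone? The forecaster reasoned that the chain on C5 should be a spectator. It thought the terminal amino group was too remote to help, so it assumed the step to be unassisted. The forecaster pictured the methyl carbon bridged between oxygen and nitrogen, like a displacement bent into a small ring. It argued that the leaving oxygen would lie almost beside the incoming nitrogen, so the displacement geometry should be badly distorted. The forecaster concluded that the barrier should be costly for that reason. The forecaster judged that the bridged geometry would force both bonds to be about equally developed. It therefore expected a central transition state, both bonds changing together, and a single smooth stage.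

Now I walk the path. I need conventions: barriers are counted from the minimum at the reactant end of the path; unless something else is named they are given in electronic energy, in the gas phase, at B3LYP-D3(BJ)/def2-SVP. Also, bond orders are Wiberg bond orders in the IAO basis.

I go to the top of the hill and look at the methyl carbon between its two partners. In the calculation, 50% into the stretch of the path in which the bonds change, the electronic energy at B3LYP-D3(BJ)/def2-SVP in the gas phase stands at 55.8 kcal/mol above the minimum at the reactant end of the path; C1-N7 is 2.14 Å long (bond order 0.46), C1-O8 is 2.07 Å long (0.40). Where is the saddle point itself? I note that the transition state lies at 49% of the stretch of the path in which the bonds change. On its position, the blind forecast that the transition state would be central holds: judged by how far the bond changes have come, the transition state is central.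

How high is it? The climb comes out as a barrier of 55.8 kcal/mol in electronic energy above the minimum at the reactant end of the path at B3LYP-D3(BJ)/def2-SVP in the gas phase. A second level on the same geometry gives a barrier of 58.4 kcal/mol in electronic energy above the minimum at the reactant end of the path at ωB97M-V/def2-TZVP//B3LYP-D3(BJ)/def2-SVP in the gas phase. Set against that height, the blind forecast of 50.0 kcal/mol for the barrier in electronic energy above the minimum at the reactant end of the path at B3LYP-D3(BJ)/def2-SVP in the gas phase lies 5.8 kcal/mol under the calculated value.

Next I ask how each of the two bonds to C1 progresses. For the breaking bond, C1-O8 is half changed at 45% of the stretch of the path in which the bonds change. For the forming bond, C1-N7 is half changed at 53% of that stretch. Now the sequence. The blind forecast that the two bonds would change together along the path has the numbers leaning against it: they put the breaking of C1-O8 ahead of the forming of C1-N7, though not by enough on every measure for a firm call.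

Then I move to the product end and look at where the methyl carbon has settled. Here 96% into the stretch of the path in which the bonds change, the electronic energy at B3LYP-D3(BJ)/def2-SVP in the gas phase stands at 13.0 kcal/mol above the minimum at the reactant end of the path; C1-N7 is 1.72 Å long (bond order 0.92), C1-O8 is 2.32 Å long (0.03).

One question is left, the shape of the whole path. The blind forecast that the path would run in one stage holds: along the path the bonds change in one stage.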